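`CC(C)/[CH:8]=[S+:9]/[O-:3].CN(C)C(=O)[CH:2]=[CH2:5]>>CC(C)[C@H:8]1[S:9][O:3][C@H:2](C(=O)N(C)C)[CH2:5]1`

`CC(C)/[CH:8]=[S+:9]/[O-:3].C1CC([CH:2]=[CH2:5])C1>>CC(C)[C@@H:8]1[S:9][O:3][C@@H:2](C2CCC2)[CH2:5]1`

Read from left to right, both reactions drawn here are of one class: each is a 1,3-dipolar cycloaddition of a sulfine (a thiocarbonyl oxide) to an alkene.

One group is all that separates the two drawings: the substituent on the alkene carbon C2 is a dimethylcarbamoyl group in the dimethylcarbamoyl member and a cyclobutyl group in the cyclobutyl member. The sulfine partner is the same molecule in both. It is a three-atom chain, C8, S9, O3, with a double bond C8-S9, a formal positive charge on S9 and a formal negative charge on O3; C8 carries one hydrogen and an isopropyl group. The alkene partner has a terminal methylene carbon, C5, double-bonded to C2. In the dimethylcarbamoyl member it is an acrylamide whose nitrogen carries two methyl groups, and the carbonyl carbon of that amide is attached to C2. In the cyclobutyl member a saturated four-membered carbon ring is attached to C2 through one of its ring carbons. Either way the changed group stands directly on an atom that gains a bond. In both reactions two bonds form: C8-C5 and O3-C2. Nothing breaks outright: C8-S9 drops to a single bond, and C5-C2 drops to a single bond. Each product is a saturated five-membered ring of C8, S9, O3, C2 and C5, with sulfur bonded to oxygen, the isopropyl group on C8 and the member's own group on C2.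

A barrier means, for both members, the height above the separated molecules; gaps of 1.0 kcal/mol or less are left uncalled; every barrier below is an electronic energy in the gas phase; the energies at both levels rest on the geometries optimised at B3LYP-D3(BJ)/def2-SVP. The members are compared by their exo transition states, and the endo ones are left out. For the dimethylcarbamoyl member the barrier at M06-2X/def2-TZVP is 12.9 kcal/mol, for the cyclobutyl member it is 17.8 kcal/mol; the dimethylcarbamoyl member's is the lower by 4.9 kcal/mol. The dimethylcarbamoyl member comes to a barrier of 13.4 kcal/mol at ωB97M-V/def2-TZVP, the cyclobutyl member to one of 18.2 kcal/mol, a gap of 4.8 kcal/mol with the dimethylcarbamoyl member as the lower. Going from M06-2X/def2-TZVP to ωB97M-V/def2-TZVP, the barrier of the dimethylcarbamoyl member moves by +0.5 kcal/mol, that of the cyclobutyl member by +0.4 kcal/mol; taken as the cyclobutyl member's barrier less the dimethylcarbamoyl member's, the gap is +4.9 kcal/mol at M06-2X/def2-TZVP and +4.8 kcal/mol at ωB97M-V/def2-TZVP, a move of 0.1 kcal/mol. With 481 pairs of 378 reactions of this class counted, the sizes of the moves have these medians: 0.3 kcal/mol for a barrier, 0.2 kcal/mol for a gap; for eight of ten gaps the move is 0.4 kcal/mol or less; among the 337 pairs with a called gap at M06-2X/def2-TZVP the order is the same at ωB97M-V/def2-TZVP for 320, the other way round for none and too close to call for 17; this pair is one of those counted. As for a further pair of this class, the gap at M06-2X/def2-TZVP carries over to ωB97M-V/def2-TZVP as it is, within 0.4 kcal/mol in eight cases of ten; the barriers themselves move somewhat further: 0.3 kcal/mol in the median against 0.2 kcal/mol, less than twice as far; the 0.4 kcal/mol comes from the spread of the gaps' moves and holds nothing of the error of either level. The gap of this pair moves by 0.1 kcal/mol, which lies within the 0.4 kcal/mol of eight in ten; the order of the two holds, with the dimethylcarbamoyl member the lower at M06-2X/def2-TZVP as at ωB97M-V/def2-TZVP.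

How often such an estimate holds was counted on some computed cases of the class; for further cases it may hold less often.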